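Which bonds have to be made and broken, atom label by atom label, in `[H]/N=[C:5](/N)[O:1][CH:2]=O>>[H]/N=[CH:5]/N.O=[C:2]=[O:1]`? A carbon-hydrogen bond forms, a carbon-hydrogen bond breaks, a carbon-oxygen bond breaks and a carbon-oxygen single bond becomes a double bond: this pattern the step shares with the other members of its class, steps that start from one molecule, all from two public data sets, all recomputed alike. Of a structure only the changing bonds, and which of them have an atom in common, decide on membership; 9 non-hydrogen atoms is the largest member's size.

Now put labels on that. The bond to make is C5-H2; the bonds to break are C2-H2 and C5-O1; and C2-O1 rises to a double bond. What are you starting from? You have one open-chain molecule. C5 carries two nitrogens, an imine nitrogen bearing one hydrogen through a double bond and an amino nitrogen through a single bond, and its remaining neighbour is O1, with no hydrogen on C5 as drawn. O1 bridges C5 and C2. And C2? It is a formyl carbon: it holds a double bond to its own oxygen, a single bond to O1, and H2. So H2 starts on C2, and its new partner is C5. What do the reacting atoms form at the saddle point? C5, O1, C2 and H2 make a ring of four atoms there. What comes out is two molecules. One is formamidine, where C5 now bears the former H2 in the place of O1. The other is carbon dioxide, where C2 bears two double bonds to oxygen, one of them to O1.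

The geometries come from B3LYP-D3(BJ)/def2-SVP; the barriers, electronic energies in the gas phase, count from the minimum at the reactant end of the path. +6.3 kcal/mol: by so much this step's barrier moves from B3LYP-D3(BJ)/def2-SVP, 58.1 kcal/mol, to ωB97M-V/def2-TZVP, 64.4 kcal/mol. Over 64 steps of the class, computed alike, that change has a median of +2.5 kcal/mol; its middle eight tenths run from +1.3 kcal/mol to +4.9 kcal/mol: this step lies over the upper end of that span. For a next step computed alike expect the barrier at ωB97M-V/def2-TZVP within 2.4 kcal/mol of its barrier at B3LYP-D3(BJ)/def2-SVP plus the class's median: eight of ten or more of the counted steps lay inside. Left as it stands, this step's 58.1 kcal/mol at B3LYP-D3(BJ)/def2-SVP lies 6.3 kcal/mol from its barrier at ωB97M-V/def2-TZVP; once the median is added the distance is 3.8 kcal/mol (the sum: 60.6 kcal/mol): outside the allowance. This step is itself among the 64 steps counted.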